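In the keto acid `C[C:2](=O)[CH:1](C)C[C:6](=O)[OH:9]`, C2 is a ketone carbonyl carbon that carries a methyl group, and its neighbour C1 carries a methyl group and one hydrogen. C6 is the carbonyl carbon of the carboxylic acid, and O9 is the hydroxyl oxygen of that acid. A methylene group links C1 to C6. The reaction as drawn is `C[C:2](=O)[CH:1](C)C[C:6](=O)[OH:9]>>C[CH:1]1C[C:6]1=O.C[C:2](=O)[OH:9]`. In this step a carbon-carbon bond forms, a carbon-oxygen bond forms, a carbon-carbon bond breaks and a carbon-oxygen bond breaks; the steps of its class, steps that start from one molecule, taken from two public data sets and computed anew, all share this pattern of bonds between the same elements. Membership goes by the changing bonds and by which of them share an atom, not by what else the molecule bears; the largest member has 10 non-hydrogen atoms.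

One molecule goes in and two come out. C1-C2 breaks, which parts the ketone carbon from its neighbour, and C6-O9 breaks, which parts the acid carbon from its hydroxyl oxygen. C1-C6 forms between the carbon that has lost the acetyl group and the carbon that has lost its hydroxyl group, and C2-O9 forms between the ketone carbon and the hydroxyl oxygen. At the saddle point, C1, C2, O9 and C6 form a ring of four atoms. The first product, `C[CH:1]1C[C:6]1=O`, is a methylcyclopropanone, with a new ring of three carbons. In it, C6 is the ring carbonyl carbon and C1 is the ring carbon with the methyl group. The second product, `C[C:2](=O)[OH:9]`, is acetic acid, in which C2 now bears the hydroxyl oxygen O9.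

Both barriers are electronic energies in the gas phase, counted from the minimum at the reactant end of the path, on geometries from B3LYP-D3(BJ)/def2-SVP. -0.3 kcal/mol: by so much this step's barrier moves from B3LYP/def2-SVP, 95.4 kcal/mol, to B3LYP-D3(BJ)/def2-SVP, 95.1 kcal/mol. That move has a median of -0.6 kcal/mol in its class (95 steps computed alike) and runs from -1.2 kcal/mol to 0.0 kcal/mol in eight of ten: this step lies inside that span. What carries over to a next step computed alike is the barrier at B3LYP/def2-SVP plus the class's median, with an allowance of 0.6 kcal/mol, as an estimate of the barrier at B3LYP-D3(BJ)/def2-SVP: of the steps counted, eight of ten or more bear that out. Left as it stands, this step's 95.4 kcal/mol at B3LYP/def2-SVP lies 0.3 kcal/mol from its barrier at B3LYP-D3(BJ)/def2-SVP; adding the median gives 94.8 kcal/mol and leaves 0.3 kcal/mol: within the allowance. The 95 steps counted include this step.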